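The reaction `C/[CH:4]=[CH:9]/[CH:3]=[CH2:2].Fc1cc(F)cc(C[CH:8]=[O:6])c1>>C[C@@H:4]1[CH:9]=[CH:3][CH2:2][C@@H:8](Cc2cc(F)cc(F)c2)[O:6]1` joins the diene `[CH2:2]=[CH:3]/[CH:9]=[CH:4]/C` to the aldehyde `[O:6]=[CH:8]Cc1cc(F)cc(F)c1`. On the diene, C4 carries the methyl group, while C2 is the unsubstituted methylene end. On the aldehyde, C8 carries a hydrogen and a methylene group, and the aryl ring stands on that methylene group. As drawn, C2-C8 forms and C4-O6 forms. C3-C9 rises to a double bond, C2-C3 and C9-C4 drop to single bonds, and C8-O6 drops to a single bond. The product `C[C@@H:4]1[CH:9]=[CH:3][CH2:2][C@@H:8](Cc2cc(F)cc(F)c2)[O:6]1` contains a six-membered ring with one oxygen atom. The second reaction of the pair uses the aldehyde `[O:6]=[CH:8]Cc1ccoc1`, with the 3-furyl group in place of the 3,5-difluorophenyl group. The changed group sits one saturated carbon away from C8, on no atom that gains a bond but on an atom next to one.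

The forecaster reasoned that the ring would act on the carbonyl mainly by induction through the methylene group. It reasoned that donation from the methylated diene into the carbonyl would govern the cycloaddition. The 3,5-difluorophenyl group was expected to pull electron density from the carbonyl and to make C8 more electrophilic. That withdrawal should assist formation of C2-C8 and should lower the barrier. The 3-furyl group was expected to be close to neutral and to leave the carbonyl less activated. The forecaster concluded that the 3,5-difluorophenyl member would have the lower barrier, and that the insulating methylene group would keep the gap modest.

The level is ωB97M-V/def2-TZVP//B3LYP-D3(BJ)/def2-SVP in the gas phase, the energies are given in electronic energy and a barrier is counted from the separated molecules, unless something else is named. Concerning the order of the two members, the blind forecast that the 3,5-difluorophenyl member would have the lower barrier holds: the barrier in electronic energy above the separated molecules at ωB97M-V/def2-TZVP//B3LYP-D3(BJ)/def2-SVP in the gas phase for the 3-furyl member, 22.0 kcal/mol, is higher than that for the 3,5-difluorophenyl member, 20.6 kcal/mol. The blind forecast of 1.3 kcal/mol for the gap by which the 3,5-difluorophenyl member would lie below the other, both barriers taken in electronic energy above the separated molecules at ωB97M-V/def2-TZVP//B3LYP-D3(BJ)/def2-SVP in the gas phase, came out 0.1 kcal/mol too small, which counts as a hit. In the calculation, the barrier in electronic energy above the separated molecules at ωB97M-V/def2-TZVP//B3LYP-D3(BJ)/def2-SVP in the gas phase of the 3-furyl member lies 1.4 kcal/mol above that of the 3,5-difluorophenyl member.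

The question then turns to the two forming bonds, C2-C8 at the aldehyde carbon and C4-O6 at the oxygen, and to the charges on their four atoms. Charges are IAO charges and bond orders are Wiberg bond orders in the IAO basis, at B3LYP-D3(BJ)/def2-SVP. For these bonds and atoms, the two members are about the same in the C2-C8 distance, the C4-O6 distance, the charge on C2, the charge on C4, the charge on C8 and the charge on O6, all at the transition state. For the position along the path, the transition state is central in both members. At the end of the step, the reaction energy in electronic energy between the separate, relaxed molecules of the two sides at ωB97M-V/def2-TZVP//B3LYP-D3(BJ)/def2-SVP in the gas phase for the 3,5-difluorophenyl member, -29.8 kcal/mol, is lower than that for the 3-furyl member, -28.1 kcal/mol. For the level of the geometries themselves, the barrier in electronic energy above the separated molecules at B3LYP-D3(BJ)/def2-SVP in the gas phase for the 3,5-difluorophenyl member, 15.1 kcal/mol, is lower than that for the 3-furyl member, 17.1 kcal/mol.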